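Which two bonds does the nitrone `[O-][N+]1=CCCC1` make to the alkyne `C#CCC(=O)N(C)C`, and what separates the two possible ring closures?

Start with the atoms as drawn, labelled `C1C[N+:8]([O-:9])=[CH:7]C1` and `CN(C)C(=O)C[C:1]#[CH:4]`. In the nitrone, C7 is a ring carbon that carries one hydrogen and is double-bonded to N8. N8 carries the formal positive charge, and O9, with the formal negative charge, sits on N8 outside the five-membered ring. In the alkyne, C4 is the bare terminal carbon with one hydrogen, while C1 carries a methylene group, which in turn carries the dimethylamide group. The dimethylamide group is thus one carbon removed from the triple bond. The nitrone reacts through C7 and O9 and the alkyne through C1 and C4, so two pairings exist.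

One pairing is the substituted carbon at carbon path, drawn `C1C[N+:8]([O-:9])=[CH:7]C1.CN(C)C(=O)C[C:1]#[CH:4]>>CN(C)C(=O)C[C:1]1=[CH:4][O:9][N:8]2CCC[C@H:7]21`: C7-C1 forms and O9-C4 forms, giving `CN(C)C(=O)CC1=CON2CCC[C@@H]12`. The other is the substituted carbon at oxygen path, drawn `C1C[N+:8]([O-:9])=[CH:7]C1.CN(C)C(=O)C[C:1]#[CH:4]>>CN(C)C(=O)C[C:1]1=[CH:4][C@@H:7]2CCC[N:8]2[O:9]1`: C7-C4 forms and O9-C1 forms, giving `CN(C)C(=O)C[C:1]1=[CH:4][C@@H:7]2CCC[N:8]2[O:9]1`. In each product, C7-N8 drops to a single bond and C1-C4 drops to a double bond. The new five-membered ring shares N8 and C7 with the old one.

The forecaster reasoned that the alkyne would be only mildly polarized. It reasoned that the leading orbital interaction would run from the filled orbital of the nitrone to the empty orbital of the alkyne, and that this interaction would join C7 to C4 and O9 to C1. The forecaster thought that the amide-bearing methylene on C1 would press against the nitrone ring if C7 bonded to C1. The forecaster expected that the substituted carbon at oxygen path would have the lower barrier, and it guessed a figure for the gap between the two barriers.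

The level is ωB97M-V/def2-TZVP//B3LYP-D3(BJ)/def2-SVP in the gas phase, the energies are given in electronic energy and a barrier is counted from the separated molecules, unless something else is named. For the two barriers, the blind forecast that the substituted carbon at oxygen path would have the lower barrier holds: the barrier in electronic energy above the separated molecules at ωB97M-V/def2-TZVP//B3LYP-D3(BJ)/def2-SVP in the gas phase on the substituted carbon at oxygen path, 10.4 kcal/mol, is lower than that on the substituted carbon at carbon path, 11.6 kcal/mol. The blind forecast of 2.5 kcal/mol for the gap by which the substituted carbon at oxygen path would lie below the other, both barriers taken in electronic energy above the separated molecules at ωB97M-V/def2-TZVP//B3LYP-D3(BJ)/def2-SVP in the gas phase, came out 1.3 kcal/mol too large, which counts as a hit.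

Next comes the shape of each transition state. The reacting atoms form a ring of five atoms at each of them. The bond orders are of Wiberg's kind, in the IAO basis, at B3LYP-D3(BJ)/def2-SVP. With that measure in hand, C7-C1 has made 33% of its change in bond order at the transition state of the substituted carbon at carbon path, and O9-C4 has made 33% of its change in bond order. C7-C1 and O9-C4 are about equally far along at the transition state of the substituted carbon at carbon path. The other pairing makes C7-C4 and O9-C1. For these two bonds, C7-C4 has made 35% of its change in bond order at the transition state of the substituted carbon at oxygen path, and O9-C1 has made 27% of its change in bond order.

The choice between the paths comes from their barriers. The substituted carbon at oxygen path is favoured over the substituted carbon at carbon path, of the paths computed, and the barrier in electronic energy above the separated molecules at ωB97M-V/def2-TZVP//B3LYP-D3(BJ)/def2-SVP in the gas phase of the substituted carbon at oxygen path lies 1.2 kcal/mol below that of the substituted carbon at carbon path.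

What separates the two transition states? Taking the forming bonds as a pair, the mean share of their change in bond order that the two forming bonds have made at the transition state of the substituted carbon at carbon path, 33%, and that at the transition state of the substituted carbon at oxygen path, 31%, are about the same. On position along the reaction path, the transition state is early in both paths. The balance between the two forming bonds is the next question: the synchronicity at the transition state of the substituted carbon at carbon path, 0.99, is larger than that at the transition state of the substituted carbon at oxygen path, 0.87. The product side has its own comparison: the reaction energy in electronic energy between the separate, relaxed molecules of the two sides at ωB97M-V/def2-TZVP//B3LYP-D3(BJ)/def2-SVP in the gas phase on the substituted carbon at carbon path, -50.4 kcal/mol, is higher than that on the substituted carbon at oxygen path, -51.9 kcal/mol. One pair of barriers remains: the barrier in electronic energy above the separated molecules at B3LYP-D3(BJ)/def2-SVP in the gas phase on the substituted carbon at carbon path, 5.9 kcal/mol, and that on the substituted carbon at oxygen path, 5.0 kcal/mol, are about the same.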